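`[Rh+2:4]<-1<-2<-3<-4([O:6]C(=[O:5])C(C)(C)C)(<-[n:3]5c(-c6[cH:1]ccc7c6cccc7)[nH]c(c6c5ccc(c6)N(C)C)=O)<-[c]5(C)[c-]1([c]4([c]3([c]25C)C)C)C`

On both sides of this step the carbon ring with its methyl groups stays on Rh4, N3 of the fused ring system stays on Rh4 as well, and the dimethylamino group, the ring carbonyl and the tert-butyl group ride along untouched. Here is the step: `[Rh+2:4]<-1<-2<-3<-4([O:6]C(=[O:5])C(C)(C)C)(<-[n:3]5c(-c6[cH:1]ccc7c6cccc7)[nH]c(c6c5ccc(c6)N(C)C)=O)<-[c]5(C)[c-]1([c]4([c]3([c]25C)C)C)C>>[Rh+2:4]<-1<-2<-3<-4<-5([c:1]6ccc7c(cccc7)c6-c6[n:3]5c5ccc(N(C)C)cc5c([nH]6)=O)(<-[O:6]=C(C(C)(C)C)[OH:5])<-[c]5([c]4(C)[c-]1(C)[c]3([c]25C)C)C`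

In kind, the step is a metalation of an aromatic carbon by rhodium, with the proton passed to a bound carboxylate. In the starting complex Rh4 holds pentamethylcyclopentadienyl and pivalate. OrbMol v2 (a neural network potential) produced the structures and energies. C1 is a naphthalene carbon, next to the carbon that joins the fused ring system, and H1 is the hydrogen it carries. O6 is the carboxylate oxygen on Rh4, and O5 is its partner. In the drawing Rh4-C1 and H1-O5 form while C1-H1 breaks, and the new ring runs through Rh4, N3 and C1. The whole is a singly charged cation, computed without a counterion.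

The drawing leaves a few things open. How far does C1 have to travel to reach the metal? Does H1 leave C1 before it settles on O5? Does O6 keep its hold on Rh4? What does the climb cost, and which side ends up ahead?

Take the metal and carbon first. Rh4-C1 goes from 2.73 Å through 2.24 Å at the top to 2.04 Å. Then comes the hydrogen in transit. At the outset C1-H1 is 1.09 Å, at the top 1.34 Å. At the top H1-O5 is 1.30 Å, at the finish 0.98 Å. At the top the angle C1-H1-O5 comes to 165°. The carboxylic acid stays on Rh4 through O6. At the top Rh4-O6 comes to 2.09 Å; it is 2.04 Å at the outset and 2.18 Å at the finish. The angle O6-Rh4-C1 measures 100° at the top, and the angle N3-Rh4-C1 runs from 76° at the top to 78° at the finish.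

Now the energies. The start is the form with one carboxylate arm free, and the cost of reaching it from the chelate is not counted. OrbMol v2 aims to copy ωB97M-V/def2-TZVPD, and a small network trained at this level on like steps corrected its electronic energies. Electronic energies contain no zero-point energy, and a hydrogen moves in this step. Barriers start from the starting form, in gas-phase electronic energy. The climb takes an 8.7 kcal/mol barrier. The path began from one starting conformer. Counted from the start, the final form is 5.7 kcal/mol lower. The finish sits behind a barrier of 14.4 kcal/mol for the way back. The other steps of the cycle were not computed.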